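What can be read off the drawn structures, with nothing else in hand? One partner is `[Br:2][C:1][Br:3]`, a carbon atom, C1, that carries two bromine atoms, Br2 and Br3, and nothing more. The other is `O=C1[CH:4]=[CH:7]CCC1`, a six-membered ring holding a ketone and a carbon-carbon double bond between C4 and C7. C4 sits next to the carbonyl carbon. C7 is one position further out and is joined on its other side to a methylene group of the ring. In the product `O=C1CCC[C@H]2[C@@H]1C2(Br)Br` the atom C1 is bonded to both of them, so a three-membered ring has been fused onto the six-membered one. Two bonds form, C1-C4 and C1-C7, while C4-C7 drops to a single bond.

What would one expect from this alone? The forecaster reasoned that the carbon with its two bromines would seek electron density. It thought that the carbon beside the carbonyl group would be the less depleted end of the double bond, so it expected C1-C4 to change before C1-C7. The forecaster argued that the ketone should make the double bond a poorer partner, and that the bromines should steady the carbon that bears them, so it expected a real barrier. The forecaster pictured the two partners as still apart at the crest, so it expected an early transition state. It also expected the second new bond to close in the same descent, with no intermediate, so that the path would run in one stage.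

What has to be fixed so that an energy means anything? The convention: barriers are counted from the complex of the two partners; unless something else is named they are given in electronic energy, in the gas phase, at B3LYP-D3(BJ)/def2-SVP. And for the bonds, the bond orders are of Wiberg's kind, in the IAO basis.

How high is the crest? The calculation finds a barrier of 1.3 kcal/mol in electronic energy above the complex of the two partners at B3LYP-D3(BJ)/def2-SVP in the gas phase. The second level, on the same geometry, yields a barrier of 3.9 kcal/mol in electronic energy above the complex of the two partners at ωB97M-V/def2-TZVP//B3LYP-D3(BJ)/def2-SVP in the gas phase. On the height, then, the blind forecast of 9.0 kcal/mol for the barrier in electronic energy above the complex of the two partners at B3LYP-D3(BJ)/def2-SVP in the gas phase was 7.7 kcal/mol too high.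

Where do the three carbon atoms stand at that crest? The two distances from C1 are the thing to look at: 28% into the stretch of the path in which the bonds change, the electronic energy at B3LYP-D3(BJ)/def2-SVP in the gas phase stands at 1.3 kcal/mol above the complex of the two partners; C1-C4 is 2.65 Å long (bond order 0.21), C1-C7 is 2.25 Å long (0.26). Concerning the position of the saddle point, the blind forecast that the transition state would be early holds: judged by how far the bond changes have come, the transition state is early.

Which of the two new bonds goes first? The forecast that C1-C4 would change before C1-C7 along the path has the numbers leaning against it: they put C1-C7 ahead, though not by enough on every measure for a firm call.

Does anything interrupt the way to the product? The forecast that the path would run in one stage holds: the path has a single stage.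

What remains to be checked is the product end, where the same two distances and the energy are worth a look: 98% into the stretch of the path in which the bonds change, the electronic energy at B3LYP-D3(BJ)/def2-SVP in the gas phase stands at 40.9 kcal/mol below the complex of the two partners; C1-C4 is 1.76 Å long (bond order 0.83), C1-C7 is 1.52 Å long (0.99).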